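The ethyl member: `CC[N:8]([SiH3:4])[C:9](C)=[O:7]>>CC/[N:8]=[C:9](\C)[O:7][SiH3:4]`. The benzyl member: `C[C:9](=[O:7])[N:8](Cc1ccccc1)[SiH3:4]>>C/[C:9]([O:7][SiH3:4])=[N:8]\Cc1ccccc1`. The two reactions shown share their class: either one, taken from left to right as drawn, is a 1,3-shift of a silyl group from nitrogen to oxygen.

Both reactions share the same four reacting atoms: silicon Si4, nitrogen N8, carbon C9, which carries a methyl group, and oxygen O7. Each left-hand side is a silylated amide, with the silyl group on nitrogen and a carbonyl group at C9. Each right-hand side is a silyl imidate, an isomer of its left-hand side, with the silyl group on oxygen and nitrogen bound to C9 in an imine unit. In both reactions the Si4-O7 bond forms and the Si4-N8 bond breaks; N8-C9 rises to a double bond and C9-O7 drops to a single bond. The one group that is changed is the group on N8: ethyl in the ethyl member, benzyl in the benzyl member. Each is bonded to N8 through a methylene carbon, and beyond that carbon the ethyl member has a methyl end and the benzyl member a phenyl ring. On both sides of each reaction the group stands on N8, an atom whose bonds change; its methylene carbon lies next to that atom, and the methyl end and the phenyl ring lie further off.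

Only the level changes; the reaction energies stay electronic and in the gas phase; a difference of 1.0 kcal/mol or less is too close to call; above that, the lower reaction energy is the more negative or less positive one; a reaction energy is, for both members, the difference between the reactant and the product, each at its lowest located minimum, left-hand side subtracted from right-hand side; the four numbers rest on the structures optimised at B3LYP-D3(BJ)/def2-SVP. The reaction energies at B3LYP-D3(BJ)/def2-SVP are 5.8 kcal/mol (the ethyl member) and 6.8 kcal/mol (the benzyl member): too close to call, the difference being 1.0 kcal/mol. At B3LYP-D3(BJ)/def2-TZVP, 4.0 kcal/mol is computed as the reaction energy of the ethyl member, 5.1 kcal/mol as that of the benzyl member: the ethyl member is lower in reaction energy by 1.1 kcal/mol. Subtracting the ethyl member's reaction energy from the benzyl member's gives the energy of a formal exchange: the benzyl member's reaction forwards, the ethyl member's backwards. On going from B3LYP-D3(BJ)/def2-SVP to B3LYP-D3(BJ)/def2-TZVP the reaction energy of the ethyl member shifts by -1.8 kcal/mol, the one of the benzyl member by -1.7 kcal/mol; the difference was +1.0 kcal/mol and becomes +1.1 kcal/mol: a change of 0.1 kcal/mol. The count for this class covers 244 pairs built from 171 reactions: one reaction energy shifts by 1.7 kcal/mol and a pair's difference by 0.2 kcal/mol (median sizes); in eight pairs out of ten the difference changes by 0.6 kcal/mol at most; for the 119 pairs that can be ranked at B3LYP-D3(BJ)/def2-SVP, the ranking at B3LYP-D3(BJ)/def2-TZVP is the same in 104, reversed in none and too close to call in 15; this pair is one of the pairs counted for the class. Looking ahead to the next pair of this class, take the difference at B3LYP-D3(BJ)/def2-TZVP to be its value at B3LYP-D3(BJ)/def2-SVP: within 0.6 kcal/mol of that value eight times out of ten; of the 119 ranked pairs the ranking survives in 104; one reaction energy alone shifts by 1.7 kcal/mol in the median, at least double the 0.2 kcal/mol of a difference; agreement between the two settings is counted; the accuracy of either level is a separate matter. In this pair the difference changes by 0.1 kcal/mol, within the rule's 0.6 kcal/mol; at B3LYP-D3(BJ)/def2-SVP no lower member can be named, while at B3LYP-D3(BJ)/def2-TZVP the ethyl member lies lower.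

How often such an estimate holds was counted on some computed cases of the class; for further cases it may hold less often.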